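What can be read off the drawings alone? The first partner is ethane, `C[CH3:2]`; the carbon C2 carries a methyl group and hydrogens, among them H2. The second partner is `N[NH:5][N:3]=O`, in which N5 bears one hydrogen and stands between an amino group and N3, the nitrogen of the nitroso group. The products are `C[CH2:2][N:3]=O` and `N[NH2:5]`. Four bonds are involved. C2-H2 breaks and N5-N3 breaks. H2-N5 forms and C2-N3 forms. The reacting atoms C2, H2, N5 and N3 make up a ring of four atoms at the transition state.

What would somebody say who had the structures and no numbers? The forecaster reasoned that the methyl group next to C2 offers no help to whatever develops at that carbon (mistakenly, since a methyl does help to stabilise a radical or a positive charge), and it reasoned that the cost of the hydrogen transfer should be repaid only by the bonds that form alongside. The forecaster thought that the link from N5 to N3 would be cheap to cut. It reasoned that the bent position forced on the bridging hydrogen in a ring of four should nonetheless keep the barrier at the level of a thermally difficult alkane activation. On the sequence, the forecaster expected the stretching of C2-H2 to come before H2-N5, since the carbon should have to let go before N5 could accept the hydrogen. The forecaster judged that the transition state should be central. It pictured a hydrogen shift that would be done at the saddle point, with the hand-over of N3 expected afterwards, so that the path would run in two stages.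

None of this can be tested until the conventions are fixed. On energies, what follows is electronic energy at B3LYP-D3(BJ)/def2-SVP in the gas phase wherever nothing else is named, with each barrier counted from the complex of the two partners. On bonding, the bond orders are of Wiberg's kind, in the IAO basis.

The place to look is the top of the path, where H2 stands between C2 and N5 and N3 between N5 and C2: 47% into the stretch of the path in which the bonds change, the electronic energy at B3LYP-D3(BJ)/def2-SVP in the gas phase stands at 68.9 kcal/mol above the complex of the two partners; H2-N5 is 1.24 Å long (bond order 0.48), C2-N3 is 2.27 Å long (0.35), C2-H2 is 1.46 Å long (0.34), N5-N3 is 1.95 Å long (0.54). How high is that, stated as a barrier? The calculation gives a barrier of 68.9 kcal/mol in electronic energy above the complex of the two partners at B3LYP-D3(BJ)/def2-SVP in the gas phase, and beside it stands a barrier of 79.2 kcal/mol in electronic energy above the complex of the two partners at ωB97M-V/def2-TZVP//B3LYP-D3(BJ)/def2-SVP in the gas phase. On the height, the blind forecast of 48.0 kcal/mol for the barrier in electronic energy above the complex of the two partners at B3LYP-D3(BJ)/def2-SVP in the gas phase was 20.9 kcal/mol too low.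

Where on the path does the saddle point sit? The blind forecast that the transition state would be central holds: judged by how far the bond changes have come, the transition state is central.

Next, the two bonds of H2. Does one of them move on its own? The sequence: the forecast that C2-H2 would change before H2-N5 along the path does not hold: along the path C2-H2 and H2-N5 change together.

And the nitroso nitrogen at the saddle point? For its new bond to carbon, at the transition state, C2-N3 is less advanced than H2-N5.

Does the profile divide into parts? As to its form, the blind forecast that the path would run in two stages does not hold: the path runs in one stage.

What remains is the product end, where the thing to inspect is the distance of N3 from each of its two neighbours: 99% into the stretch of the path in which the bonds change, the electronic energy at B3LYP-D3(BJ)/def2-SVP in the gas phase stands at 24.9 kcal/mol above the complex of the two partners; H2-N5 is 1.02 Å long (bond order 0.93), C2-N3 is 1.59 Å long (0.92), C2-H2 is 2.77 Å long (0.00), N5-N3 is 2.25 Å long (0.16).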